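`O=[S@:9]1[O:2][CH2:5][CH:6]=[CH:3][C@H:7]1Cc1ccccc1`

On the board we have a six-membered ring that holds S9, O2, C5, C6, C3 and C7. S9 carries the ring oxygen O2 and a second oxygen outside the ring, and its other ring neighbour is C7. C7 carries the benzyl group. O2 is bonded to C5, a methylene carbon, and C6 and C3 share the ring's double bond. Written out, the step is `O=[S@:9]1[O:2][CH2:5][CH:6]=[CH:3][C@H:7]1Cc1ccccc1>>O=[S:9]=[O:2].c1ccc(C/[CH:7]=[CH:3]/[CH:6]=[CH2:5])cc1`.

The step drawn here, read from left to right, is a retro-hetero-Diels-Alder loss of sulfur dioxide from a sultine to a diene.

Let us read the changes off the drawing. C7-S9 breaks, and C5-O2 breaks. Then C7-C3 rises to a double bond, C6-C5 rises to a double bond, C3-C6 drops to a single bond and O2-S9 rises to a double bond.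

What would we look for from the structures? The forecaster reasoned that both breaking bonds were already long and weak. It expected a barrier beneath those of all-carbon retro cycloadditions. The forecaster thought that the benzyl group on C7 should stabilize the forming C7-C3 double bond and ease the ring opening a little. The forecaster argued that one strong pi bond plus conjugation would be regained while two weak single bonds would be lost, which is a miscount, as the net gain is two pi bonds, one in the diene and one in sulfur dioxide. It also expected the fragmentation to be uphill in electronic energy.

Before we write any energy on the board, the level is ωB97M-V/def2-TZVP//B3LYP-D3(BJ)/def2-SVP in the gas phase and the energies are given in electronic energy, unless something else is named; a barrier is counted from the reactant at its lowest located minimum. The calculation gives a barrier of 26.6 kcal/mol in electronic energy above the reactant at its lowest located minimum at ωB97M-V/def2-TZVP//B3LYP-D3(BJ)/def2-SVP in the gas phase. On the height of the saddle point, the blind forecast of 20.0 kcal/mol for the barrier in electronic energy above the reactant at its lowest located minimum at ωB97M-V/def2-TZVP//B3LYP-D3(BJ)/def2-SVP in the gas phase lies 6.6 kcal/mol under the calculated value.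

From where do we count? Starting at the reactant end of the path, we write a barrier of 26.6 kcal/mol in electronic energy above the minimum at the reactant end of the path at ωB97M-V/def2-TZVP//B3LYP-D3(BJ)/def2-SVP in the gas phase.

Next we ask what the choice of method does to the barrier. With the saddle point and the minima on both sides kept as optimised at B3LYP-D3(BJ)/def2-SVP, the barrier in electronic energy above the reactant at its lowest located minimum in the gas phase comes to 21.8 kcal/mol at B3LYP-D3(BJ)/def2-SVP, 20.8 kcal/mol at B3LYP/6-31G(d), 29.7 kcal/mol at ωB97X-D/def2-SVP and 26.6 kcal/mol at ωB97M-V/def2-TZVP. Beside that row we note the shifts. Set against B3LYP-D3(BJ)/def2-SVP, ωB97X-D/def2-SVP//B3LYP-D3(BJ)/def2-SVP raises the barrier, counted from the reactant at its lowest located minimum, by 7.9 kcal/mol, both in electronic energy in the gas phase. Likewise, set against B3LYP-D3(BJ)/def2-SVP, B3LYP/6-31G(d)//B3LYP-D3(BJ)/def2-SVP moves the barrier, counted from the reactant at its lowest located minimum, by 1.0 kcal/mol, which counts as about the same, both in electronic energy in the gas phase.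

Last come the continuum models, each with its own shift. Going from the gas phase to a conductor-like polarizable continuum model of acetonitrile at B3LYP-D3(BJ)/def2-SVP, in electronic energy, lowers the barrier, counted from the reactant at its lowest located minimum, by 1.2 kcal/mol, and going from the gas phase to the SMD (solvation model based on density) continuum model of acetonitrile at B3LYP-D3(BJ)/def2-SVP, in electronic energy, lowers the barrier, counted from the reactant at its lowest located minimum, by 1.1 kcal/mol. For the other medium on our list, going from the gas phase to a conductor-like polarizable continuum model of toluene at B3LYP-D3(BJ)/def2-SVP, in electronic energy, moves the barrier, counted from the reactant at its lowest located minimum, by 0.6 kcal/mol, which counts as about the same, and going from the gas phase to the SMD (solvation model based on density) continuum model of toluene at B3LYP-D3(BJ)/def2-SVP, in electronic energy, moves the barrier, counted from the reactant at its lowest located minimum, by 0.5 kcal/mol, which counts as about the same.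

Where does the step lead? The path ends on a 5.6 kcal/mol reaction energy in electronic energy between the minima at the two ends of the path at ωB97M-V/def2-TZVP//B3LYP-D3(BJ)/def2-SVP in the gas phase. We also have an 8.7 kcal/mol reaction energy in electronic energy between the minima at the two ends of the path at B3LYP-D3(BJ)/def2-SVP in the gas phase. We then note a 9.3 kcal/mol reaction energy in electronic energy between the separate, relaxed molecules of the two sides at ωB97M-V/def2-TZVP//B3LYP-D3(BJ)/def2-SVP in the gas phase. The blind forecast of 9.0 kcal/mol for the reaction energy in electronic energy between the separate, relaxed molecules of the two sides at ωB97M-V/def2-TZVP//B3LYP-D3(BJ)/def2-SVP in the gas phase lies 0.3 kcal/mol under the calculated value and counts as a hit.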